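`C=C/[CH:2]=[CH:6]\[CH:3]=[CH:1]/[CH2:7]C1CCC1>>C=C[CH2:2]/[CH:6]=[CH:3]\[CH:1]=[CH:7]\C1CCC1`

`C=C/[CH:2]=[CH:6]\[CH:3]=[CH:1]/[CH2:7]c1ccc(Cl)cc1>>C=C[CH2:2]/[CH:6]=[CH:3]\[CH:1]=[CH:7]\c1ccc(Cl)cc1`

One class holds both reactions shown: taken from left to right as drawn, either one is a [1,5]-sigmatropic hydrogen shift.

Single change between the two: the group on C7, cyclobutyl in the cyclobutyl member, 4-chlorophenyl in the 4-chlorophenyl member. The cyclobutyl group is a saturated ring of four carbons; the 4-chlorophenyl group is a benzene ring with chlorine para to its point of attachment. Left-hand side, both members: an open carbon chain with three double bonds, with C2 carrying a vinyl group and, at the end of the chain, C7 as a saturated carbon bearing H7, one further hydrogen and the group. Right-hand side: an isomer, again with three double bonds, where C2 is the saturated carbon, bearing the former H7, one further hydrogen and the vinyl group, and C7 is a double-bond carbon bearing one hydrogen and the group. Bond changes, the same for both members: H7-C2 forms and H7-C7 breaks. C7-C1 rises to a double bond, C3-C6 rises to a double bond. C1-C3 drops to a single bond, C6-C2 drops to a single bond. Place of the group: directly on C7 on both sides, bonded to an atom whose bonds change.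

The four reaction energies are electronic energies, computed for the gas phase; the four numbers rest on the structures optimised at B3LYP-D3(BJ)/def2-SVP; a reaction energy is, for both members, the difference between the reactant and the product, each at its lowest located minimum, left-hand side subtracted from right-hand side; two reaction energies within 1.0 kcal/mol of each other are too close to call; otherwise the more negative one is named as the lower.

The cyclobutyl member's reaction energy at B3LYP/def2-SVP amounts to 3.7 kcal/mol, the 4-chlorophenyl member's to -0.1 kcal/mol, so that the 4-chlorophenyl member lies 3.8 kcal/mol lower.

For the reaction energy at B3LYP-D3(BJ)/def2-SVP the calculation returns 4.9 kcal/mol for the cyclobutyl member and 0.8 kcal/mol for the 4-chlorophenyl member; the difference comes to 4.1 kcal/mol, and the lower value belongs to the 4-chlorophenyl member.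

The difference, the 4-chlorophenyl member's reaction energy less the cyclobutyl member's, is itself a reaction energy: that of a formal exchange, the 4-chlorophenyl member's reaction run forwards and the cyclobutyl member's run backwards.

Putting B3LYP-D3(BJ)/def2-SVP in place of B3LYP/def2-SVP shifts the cyclobutyl member's reaction energy by +1.2 kcal/mol and the 4-chlorophenyl member's by +0.9 kcal/mol; that takes the difference from -3.8 kcal/mol to -4.1 kcal/mol: a change of 0.3 kcal/mol.

From 139 reactions of this class 243 pairs were formed and counted: signs aside, the median is 0.7 kcal/mol for a reaction energy's shift and 0.4 kcal/mol for a difference's change, and 1.1 kcal/mol bounds the change in eight pairs out of ten; 134 pairs can be ranked at B3LYP/def2-SVP, and at B3LYP-D3(BJ)/def2-SVP the ranking is unchanged in 117, reversed in 2 and lost, as too close, in 15; this pair was itself counted for the class.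

If a pair is a new one of this class, the difference at B3LYP/def2-SVP serves as the estimate at B3LYP-D3(BJ)/def2-SVP, to within 1.1 kcal/mol eight times out of ten; of the 134 ranked pairs the ranking survives in 117; a difference changes by 0.4 kcal/mol in the median, a reaction energy on its own shifts by 0.7 kcal/mol: more, though not twice as much; whether either level is right in itself, these counts do not say.

The rule, applied to this pair, misses by 0.3 kcal/mol, within the 1.1 kcal/mol allowed; the ranking is the same both times: the 4-chlorophenyl member lies lower at B3LYP/def2-SVP and at B3LYP-D3(BJ)/def2-SVP.

How often such an estimate holds was counted on some computed cases of the class; for further cases it may hold less often.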